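To the forecaster, the structure `CS(=O)(=O)/[CH:4]=[CH:3]/COC/[CH:2]=[CH:1]/[CH:9]=[CH2:7]` should undergo an intramolecular cycloaddition. The molecule carries a butadiene unit made of C7, C9, C1 and C2 at one end. At the other end stands the double bond between C3 and C4, and C4 bears the methylsulfonyl group. Two methylene groups and an ether oxygen link C2 to C3. The drawn product `CS(=O)(=O)[C@@H:4]1[CH2:7][CH:9]=[CH:1][C@@H:2]2COC[C@H:3]21` has a six-membered carbocycle that shares one edge with a five-membered ring containing the oxygen. Two bonds form, C7-C4 and C2-C3. In the drawn structures C9-C1 rises to a double bond, while the three double bonds of the reactant become single bonds. The path considered is the one whose transition state has the trans shape.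

The forecaster reasoned that two features would make the two new bonds unequal in length at the saddle point. It reasoned that the tether would keep C2 and C3 near each other, so that their contact should be the shorter one. The forecaster thought that the sulfonyl group would polarise the alkene, so that C3 should be the carbon attacked more readily by the diene end. The bond to the substituted carbon C4 was therefore expected to be the longer of the two.

For the barrier the forecaster argued from the trans shape. It reasoned that the tether would have to span the forming bond in an extended way, and that this should cost energy relative to an untethered case. The forecaster thought that the sulfonyl group would give back part of this cost. The forecaster assumed that no entropic help from the tether would appear in an electronic energy. As to the position of the saddle point, the forecaster pictured one bond advanced and the other not, with a diene that should be distorted only in part. From this the forecaster concluded that the transition state would be central.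

The geometry comes first. The optimised saddle point has C7-C4 at 2.36 Å at the transition state. For this contact, the forecast of 2.50 Å for C7-C4 was 0.14 Å too long, which counts as a hit. The other new bond closes the ring that holds the oxygen, and the same structure shows C2-C3 at 2.15 Å. The forecast of 2.12 Å for C2-C3 was 0.03 Å too short, which counts as a hit. Set side by side, C7-C4 at the transition state, 2.36 Å, is longer than C2-C3, 2.15 Å. At the far end of the path the calculation finds C7-C4 at 1.54 Å at the product end of the path and C2-C3 at 1.53 Å.

Next comes the question of how high the saddle point lies. On the convention used, barriers are counted from the reactant at its lowest located minimum; unless something else is named they are given in electronic energy, in the gas phase, at PBE0-D3(BJ)/def2-TZVP//B3LYP-D3(BJ)/def2-SVP. The climb comes out as a barrier of 18.4 kcal/mol in electronic energy above the reactant at its lowest located minimum at PBE0-D3(BJ)/def2-TZVP//B3LYP-D3(BJ)/def2-SVP in the gas phase. On this height, the blind forecast of 27.0 kcal/mol for the barrier in electronic energy above the reactant at its lowest located minimum at PBE0-D3(BJ)/def2-TZVP//B3LYP-D3(BJ)/def2-SVP in the gas phase was 8.6 kcal/mol too high. The ring closure as a whole has a -39.7 kcal/mol reaction energy in electronic energy between the separate, relaxed molecules of the two sides at PBE0-D3(BJ)/def2-TZVP//B3LYP-D3(BJ)/def2-SVP in the gas phase.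

What remains is how far the bonding has changed at the saddle point. Two terms need fixing for this: by bond order is meant the Wiberg bond order in the IAO basis, by charge the IAO charge, at B3LYP-D3(BJ)/def2-SVP. For the two new bonds, the bond order of C7-C4 at the transition state, 0.32, and that of C2-C3, 0.36, are about the same. Within the diene the computed structure shows a bond order of 1.54 for C7-C9 at the transition state, a bond order of 1.37 for C9-C1 and a bond order of 1.46 for C1-C2. The alkene that bears the sulfonyl group has a bond order of 1.49 for C4-C3. Expressed as progress, C7-C4 stands at 32% of its change in bond order, and C2-C3 stands at 37% of its change in bond order. The six changes yield a synchronicity of 0.92 at the transition state, and along the path the bonds change in one stage. Over both new bonds, the two forming bonds have made 34% of their change in bond order on average at the transition state. Regarding the place of the saddle point on the path, the blind forecast that the transition state would be central does not hold: the transition state is early.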